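For the step `C1CC[CH:3]=[C:6]([CH:5]=[CH2:7])C1.CC(=O)[C:2]#[CH:4]>>CC(=O)[C:2]1=[CH:4][CH2:7][CH:5]=[C:6]2CCCC[C@@H:3]21`, how far does the barrier differ from one level of theory to another?

On the drawn structures, an acetyl group sits on C2 of the triple bond, and C4, at the other end of that bond, bears one hydrogen. In the six-membered ring of the other molecule, C3 bears one hydrogen and is double-bonded to C6. C6 also carries a vinyl group, attached through C5, and C7 is its methylene end. C7-C4 and C3-C2 are the two bonds that form. C7-C5 drops to a single bond, and so does C6-C3. C5-C6 rises to a double bond. C4-C2 is drawn triple on the left and double on the right. As drawn, from left to right, this step is a Diels-Alder reaction with an alkyne as the dienophile. Turning an acyl group about its bond to the alkyne carbon can give more than one saddle point, and only one of them is given here, so its barrier is not shown to be the lowest; in a check of twelve reactions of ester and ketone alkynes (b3lyp-d3bj with def2-svp, three starts each, one group turned) two or three were found, the next about as high as the lowest on ten.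

The saddle point and the minima on both sides were optimised at B3LYP-D3(BJ)/def2-SVP, and every other level is a single point on those geometries. At the saddle point, the reacting atoms form a ring of six atoms. What does each of the other levels do to the barrier of this one saddle point? How high is the barrier at each level, and what reaction energy belongs to each?

Unless something else is named, barriers are counted from the separated molecules and given in electronic energy, in the gas phase, at B3LYP-D3(BJ)/def2-SVP. Beginning with the basis set alone, from B3LYP-D3(BJ)/def2-SVP to B3LYP-D3(BJ)/def2-TZVP//B3LYP-D3(BJ)/def2-SVP the barrier, counted from the separated molecules, rises by 3.1 kcal/mol; both barriers are in electronic energy in the gas phase. Changing both functional and basis set, from B3LYP-D3(BJ)/def2-SVP to M06-2X/6-311+G(d,p)//B3LYP-D3(BJ)/def2-SVP the barrier, counted from the separated molecules, rises by 6.9 kcal/mol; both barriers are in electronic energy in the gas phase. Keeping that functional and changing the basis set again, from B3LYP-D3(BJ)/def2-SVP to M06-2X/def2-TZVP//B3LYP-D3(BJ)/def2-SVP the barrier, counted from the separated molecules, rises by 8.3 kcal/mol; both barriers are in electronic energy in the gas phase. On the basis set of the geometry, with another functional, from B3LYP-D3(BJ)/def2-SVP to PBE0-D3(BJ)/def2-SVP//B3LYP-D3(BJ)/def2-SVP the barrier, counted from the separated molecules, falls by 1.6 kcal/mol; both barriers are in electronic energy in the gas phase. The remaining level changes both functional and basis set, and from B3LYP-D3(BJ)/def2-SVP to ωB97M-V/def2-TZVP//B3LYP-D3(BJ)/def2-SVP the barrier, counted from the separated molecules, rises by 8.7 kcal/mol; both barriers are in electronic energy in the gas phase.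

How high, then, is the barrier itself? As computed, on the geometries optimised at B3LYP-D3(BJ)/def2-SVP, the saddle point's and those of the minima on both sides, the barrier in electronic energy above the separated molecules in the gas phase comes to 9.5 kcal/mol at B3LYP-D3(BJ)/def2-SVP, 12.6 kcal/mol at B3LYP-D3(BJ)/def2-TZVP, 16.4 kcal/mol at M06-2X/6-311+G(d,p), 17.8 kcal/mol at M06-2X/def2-TZVP, 7.9 kcal/mol at PBE0-D3(BJ)/def2-SVP and 18.2 kcal/mol at ωB97M-V/def2-TZVP.

Now the reaction energies, in the same order of levels. In the calculation, the level of the geometry gives a reaction energy of -71.1 kcal/mol between the separate, relaxed molecules of the two sides, in electronic energy at B3LYP-D3(BJ)/def2-SVP in the gas phase. Next stands a reaction energy of -62.6 kcal/mol between the separate, relaxed molecules of the two sides, in electronic energy at B3LYP-D3(BJ)/def2-TZVP//B3LYP-D3(BJ)/def2-SVP in the gas phase. The two single points after that give a reaction energy of -67.3 kcal/mol between the separate, relaxed molecules of the two sides, in electronic energy at M06-2X/6-311+G(d,p)//B3LYP-D3(BJ)/def2-SVP in the gas phase and a reaction energy of -65.8 kcal/mol between the separate, relaxed molecules of the two sides, in electronic energy at M06-2X/def2-TZVP//B3LYP-D3(BJ)/def2-SVP in the gas phase. Then comes a reaction energy of -80.9 kcal/mol between the separate, relaxed molecules of the two sides, in electronic energy at PBE0-D3(BJ)/def2-SVP//B3LYP-D3(BJ)/def2-SVP in the gas phase. The remaining level gives a reaction energy of -68.4 kcal/mol between the separate, relaxed molecules of the two sides, in electronic energy at ωB97M-V/def2-TZVP//B3LYP-D3(BJ)/def2-SVP in the gas phase.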